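`o1[cH:1][cH:3][cH:5][cH:7]1.O=C/[CH:2]=[CH:9]/C(F)(F)F`

Two new bonds have to be made here, C1-C2 and C7-C9, and none has to be broken outright. The ring partner is `c1ccoc1`, with labels `o1[cH:1][cH:3][cH:5][cH:7]1`. C1 and C7 are the two carbons next to the ring oxygen, and C3 and C5 lie between them. The other partner is `O=C/C=C/C(F)(F)F`, with labels `O=C/[CH:2]=[CH:9]/C(F)(F)F`. Its C2 carries the aldehyde group and its C9 carries the trifluoromethyl group.

As the new bonds close, the drawn double bonds move. C1-C3 drops to a single bond, C5-C7 drops to a single bond, and C2-C9 drops to a single bond. C3-C5 rises to a double bond. What comes out is the oxygen-bridged bicycle `O=C[C@H]1[C@H](C(F)(F)F)[C@@H]2C=C[C@H]1O2`, which keeps the aldehyde group and the trifluoromethyl group on neighbouring carbons.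

At the saddle point the reacting atoms form a ring of six atoms, and its shape is exo, with the aldehyde's carbonyl group s-cis to the C2-C9 double bond. The saddle point and the minima on both sides were optimised at B3LYP-D3(BJ)/def2-SVP in the gas phase. The other levels are single points on those geometries.

How high is the barrier for a chemist who wants to quote a number? How far does that number depend on the level named beside it? What do these levels say about the energy of the product against the two starting molecules?

A word on conventions before any energy: what follows is electronic energy at B3LYP-D3(BJ)/def2-SVP in the gas phase wherever nothing else is named, with each barrier counted from the separated molecules.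

For the barrier, on the geometries optimised at B3LYP-D3(BJ)/def2-SVP, the saddle point's and those of the minima on both sides, the barrier in electronic energy above the separated molecules in the gas phase comes to 10.1 kcal/mol at B3LYP-D3(BJ)/def2-SVP, 19.0 kcal/mol at B3LYP/def2-SVP and 11.7 kcal/mol at M06-2X/6-311+G(d,p).

Now the reaction energies, in the same order of levels. The geometry's own level gives a -11.3 kcal/mol reaction energy in electronic energy between the separate, relaxed molecules of the two sides at B3LYP-D3(BJ)/def2-SVP in the gas phase. With the dispersion term left out, the result is a -2.7 kcal/mol reaction energy in electronic energy between the separate, relaxed molecules of the two sides at B3LYP/def2-SVP//B3LYP-D3(BJ)/def2-SVP in the gas phase. The third level yields a -14.8 kcal/mol reaction energy in electronic energy between the separate, relaxed molecules of the two sides at M06-2X/6-311+G(d,p)//B3LYP-D3(BJ)/def2-SVP in the gas phase.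

Then the shifts in the barrier against the geometry's own level. On the dispersion term, at B3LYP-D3(BJ)/def2-SVP, in electronic energy, the D3(BJ) dispersion term lowers the barrier, counted from the separated molecules, by 9.0 kcal/mol. For the third level, going from B3LYP-D3(BJ)/def2-SVP to M06-2X/6-311+G(d,p)//B3LYP-D3(BJ)/def2-SVP, in electronic energy in the gas phase, raises the barrier, counted from the separated molecules, by 1.6 kcal/mol.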